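The reaction as drawn, `CC[C:7]1=[CH:5][CH:2]=[CH:1]C1.C[CH:9]=[O:3]>>CC[C@@:7]12C[C@@H:1]([CH:2]=[CH:5]1)[O:3][C@H:9]2C`, carries an ethyl group on C7 and a methyl group on C9, the two carbons that are to be joined. The step drawn here, read from left to right, is a hetero-Diels-Alder reaction of a diene with a heterodienophile. The diene `CC[C:7]1=[CH:5][CH:2]=[CH:1]C1` is a five-membered carbocycle, a cyclopentadiene with two double bonds, C7-C5 and C2-C1, linked through the single bond C5-C2; its fifth ring atom is an unlabelled methylene carbon that joins the diene ends C7 and C1. C7 bears the ethyl group and no hydrogen, while C5, C2 and C1 each bear one hydrogen. The heterodienophile `C[CH:9]=[O:3]` is acetaldehyde: its carbonyl carbon C9 bears the methyl group and one hydrogen, and is doubly bonded to the oxygen O3. Two bonds form: C7-C9 joins the ethyl-bearing diene end to the carbonyl carbon, and C1-O3 joins the other diene end to the oxygen. No bond breaks. C7-C5, C2-C1 and C9-O3 each drop to a single bond, and C5-C2 rises to a double bond. At the saddle point the reacting atoms form a ring of six atoms, and the transition state is endo. The product `CC[C@:7]12[CH:5]=[CH:2][C@H:1](C1)[O:3][C@H:9]2C` is a bicycle: a new six-membered ring of C7, C5, C2, C1, O3 and C9 is spanned by the methylene carbon, which bridges C7 and C1. C7 now bears four carbon neighbours, C9 bears oxygen, methyl and hydrogen, C1 bears oxygen and hydrogen, and O3 is an ether oxygen between C1 and C9. Geometries from B3LYP-D3(BJ)/def2-SVP; on them electronic energies in the gas phase, barriers from the separated molecules. -0.7 kcal/mol: by so much this step's barrier moves from M06-2X/def2-TZVP, 22.0 kcal/mol, to ωB97M-V/def2-TZVP, 21.3 kcal/mol. For that change the class's median is -0.2 kcal/mol over 638 steps computed alike; eight of ten lie between -1.2 kcal/mol and +0.8 kcal/mol; this step lies inside that span. Between M06-2X/def2-TZVP and ωB97M-V/def2-TZVP the class's median move is small, -0.2 kcal/mol: on a next step of this class computed alike it is the allowance that counts: 1.0 kcal/mol around the barrier at M06-2X/def2-TZVP with the median added, as in eight of ten or more of these steps. Held against this step: the sum, 21.8 kcal/mol, lies 0.5 kcal/mol from the barrier at ωB97M-V/def2-TZVP, 21.3 kcal/mol: inside the allowance.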